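The bonds that have to be made in `C[N-:7][N+:1]#[C:4]c1ccccc1.C[C:5]#[CH:9]>>C[n:7]1[n:1][c:4](-c2ccccc2)[cH:9][c:5]1C` are C4-C9 and N7-C5. As drawn, from left to right, this step is a 1,3-dipolar cycloaddition of a nitrile imine to an alkyne. In the nitrile imine `C[N-:7][N+:1]#[C:4]c1ccccc1`, three atoms form an open chain: C4, N1 and N7. C4 carries a phenyl ring and is triply bonded to N1, which bears a formal positive charge. N7, singly bonded to N1, carries a methyl group and a formal negative charge. The alkyne `C[C:5]#[CH:9]` is propyne, with a triple bond between C5, which carries a methyl group, and the terminal carbon C9, which carries a hydrogen atom. C4-N1 drops to a double bond, and C9-C5 drops to a double bond. The product `C[c:5]1[cH:9][c:4](-c2ccccc2)[n:1][n:7]1C` is a neutral pyrazole, a five-membered ring of N7, N1, C4, C9 and C5 in which no formal charge remains. Its ring nitrogen N7 bears a methyl group, the neighbouring carbon C5 bears the methyl group of the alkyne, C9 bears a hydrogen atom and C4 bears the phenyl ring. Barriers from the complex of the two partners, in electronic energy, in the gas phase, on geometries optimised at B3LYP-D3(BJ)/def2-SVP. This step's barrier reads 13.7 kcal/mol at M06-2X/def2-TZVP and 13.5 kcal/mol at ωB97M-V/def2-TZVP, a move by -0.2 kcal/mol. The moves of 121 steps computed alike in its class have the median -1.3 kcal/mol; between -1.9 kcal/mol and -0.9 kcal/mol fall eight of ten moves: this step lies over the upper end of that span. What carries over to a next step computed alike is the barrier at M06-2X/def2-TZVP plus the class's median, with an allowance of 0.6 kcal/mol, as an estimate of the barrier at ωB97M-V/def2-TZVP: among the steps counted the allowance covered eight of ten or more. Left as it stands, this step's 13.7 kcal/mol at M06-2X/def2-TZVP lies 0.2 kcal/mol from its barrier at ωB97M-V/def2-TZVP; the sum with the median, 12.4 kcal/mol, is 1.1 kcal/mol off, outside the allowance; on this step the median added makes the miss larger, not smaller. This step is one of the 121 steps counted.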